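On seeing the structures, the forecaster thought of a ring contraction that should cost a great deal. What do the drawings themselves say? The reactant `[O:7]=[c:2]1[cH:6][c:5](O)[nH][nH:1]1` is a five-membered ring with two adjacent nitrogens, a carbonyl group at C2 and a hydroxyl group on C5. The product `[O:7]=[C:2]=[CH:6][C:5]1(O)N[NH:1]1` is a three-membered ring of two nitrogens and C5, with a ketene chain hanging from C5. To get from one to the other, N1-C2 breaks and N1-C5 forms, and N1, C2, C6 and C5 make up a ring of four reacting atoms.

The forecaster reasoned that the reactant would give up the delocalization of its five-membered ring. It reasoned that the product should be a costly pairing of a small ring with a cumulated ketene. The forecaster held that O7 would help N1 depart from C2 by taking up double-bond character, and that this help should keep the climb from being greater still. The forecaster concluded that a saddle point on so costly a path should look like the product. N1-C2 was expected to be long and largely severed there, while N1-C5 was expected to be approaching an ordinary single bond.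

What has to be known before any of this can be judged? The geometry of the saddle point comes before anything else. The calculation gives N1-C5 at 1.93 Å and N1-C2 at 2.45 Å at the transition state. For reference, it also gives N1-C2 measuring 1.43 Å at the reactant end of the path and N1-C5 measuring 1.44 Å at the product end of the path.

How far has each bond changed? A convention is needed here: by bond order is meant the Wiberg bond order in the IAO basis, by charge the IAO charge, at B3LYP-D3(BJ)/def2-SVP. The calculation then finds that N1-C2 has covered 85% of the way to its product bond order at the transition state, and that N1-C5 has covered 42% of the way to its product bond order. As for the sequence, along the path N1-C5 lags behind N1-C2. Where does the charge on the migrating nitrogen stand? The calculation puts -0.29 e on N1 at the reactant end of the path and -0.54 e on N1 at the transition state. On the form of the path, the path runs in one stage.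

How high is the climb, and counted from where? The convention: what follows is electronic energy at M06-2X/def2-TZVP on geometries from B3LYP-D3(BJ)/def2-SVP in the gas phase wherever nothing else is named, with each barrier counted from the minimum at the reactant end of the path. The calculation gives a barrier of 82.0 kcal/mol in electronic energy above the minimum at the reactant end of the path at M06-2X/def2-TZVP//B3LYP-D3(BJ)/def2-SVP in the gas phase. Does the choice of functional matter for that figure? According to the calculation, the same saddle point gives a barrier in electronic energy above the minimum at the reactant end of the path in the gas phase of 82.4 kcal/mol at B3LYP-D3(BJ)/def2-SVP, 80.2 kcal/mol at ωB97M-V/def2-TZVP and 82.0 kcal/mol at M06-2X/def2-TZVP. And what does the product cost? The calculation gives a reaction energy of 46.5 kcal/mol in electronic energy between the minima at the two ends of the path at M06-2X/def2-TZVP//B3LYP-D3(BJ)/def2-SVP in the gas phase.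

Now the guesses, one at a time. On the forming bond: the blind forecast of 1.75 Å for N1-C5 at the transition state came out 0.18 Å too short. On the breaking bond: the forecast of 2.05 Å for N1-C2 came out 0.40 Å too short. On the place of the saddle point along the path: the blind forecast that the transition state would be late holds: the saddle point is late. On the height of the climb: the blind forecast of 65.0 kcal/mol for the barrier in electronic energy above the minimum at the reactant end of the path at M06-2X/def2-TZVP//B3LYP-D3(BJ)/def2-SVP in the gas phase came out 17.0 kcal/mol too low.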